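The reactant `CC(=O)OC[C:1](=[O:6])[CH2:8][SiH3:7]` is a ketone. C1 carries the carbonyl oxygen O6 and two carbon neighbours. One neighbour is a methylene carbon tied through an oxygen to an acetyl group, and these atoms form the ester group of the molecule. The other is C8, a methylene carbon that bears the silyl group with Si7. Si7 has three hydrogens and is joined to C8 alone, and O6 has no bond to Si7 in the reactant. The labelled reaction is `CC(=O)OC[C:1](=[O:6])[CH2:8][SiH3:7]>>CC(=O)OC[C:1]([O:6][SiH3:7])=[CH2:8]`.

As drawn, from left to right, this step is a 1,3-shift of a silyl group from carbon to oxygen.

As drawn, Si7-O6 forms and Si7-C8 breaks. In the same step C1-O6 drops to a single bond and C8-C1 rises to a double bond.

From the structures alone, the forecaster pictured Si7 bridging O6 and C8 at the transition state. The forecaster reasoned that O6 would have to pivot toward silicon as C8 rehybridized. The forecaster thought that the barrier would stem from this motion. The forecaster judged that the ester group would give no real help to O6. The small silyl group was thought to expand its coordination readily. The forecaster argued that a silicon-oxygen bond replacing a weaker silicon-carbon bond should place the product below the reactant. Silicon was thought to accept a fifth partner readily. The forecaster expected the new Si7-O6 bond to lead and the old Si7-C8 bond to lag. The forecaster reasoned that these two points would put the transition state roughly midway with both bonds partial. The forecaster concluded that the reaction should run in a single continuous stage with no intermediate plateau.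

Throughout, the level is B3LYP-D3(BJ)/def2-SVP in the gas phase, the energies are given in electronic energy and a barrier is counted from the minimum at the reactant end of the path, unless something else is named. In addition, bond orders are Wiberg bond orders in the IAO basis.

Where does the transition state lie? 61% of the stretch of the path in which the bonds change lies before the transition state. The two bonds at silicon are the ones to look at there: 61% into the stretch of the path in which the bonds change, the electronic energy at B3LYP-D3(BJ)/def2-SVP in the gas phase stands at 32.3 kcal/mol above the minimum at the reactant end of the path; Si7-O6 is 1.93 Å long (bond order 0.44), Si7-C8 is 2.26 Å long (0.41). The blind forecast that the transition state would be central holds: early or late is judged here by the bond orders: on average the two forming and breaking bonds have come 55% of their way at the transition state (early under 40%, late over 60%), which makes it central; the place on the way, in per cent of the stretch, is a second measure.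

Do Si7-O6 and Si7-C8 change together or one after the other? Si7-O6 is half changed at 57% of the stretch of the path in which the bonds change, and Si7-C8 is half changed at 59% of that stretch. The blind forecast that Si7-O6 would change before Si7-C8 along the path stays open: the calculation does not settle it.

For the profile as a whole, the forecast that the path would run in one stage holds: the path runs in one stage. The climb comes out as a barrier of 28.0 kcal/mol above the minimum at the reactant end of the path, in electronic energy at ωB97M-V/def2-TZVP//B3LYP-D3(BJ)/def2-SVP in the gas phase. Beside it stands a barrier of 32.3 kcal/mol above the minimum at the reactant end of the path, in electronic energy at B3LYP-D3(BJ)/def2-SVP in the gas phase. The blind forecast of 31.0 kcal/mol for the barrier in electronic energy above the minimum at the reactant end of the path at B3LYP-D3(BJ)/def2-SVP in the gas phase proved 1.3 kcal/mol too low, which counts as a hit.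

The same two bonds, Si7-O6 and Si7-C8, are the ones to look at again: 97% into the stretch of the path in which the bonds change, the electronic energy at B3LYP-D3(BJ)/def2-SVP in the gas phase stands at 12.1 kcal/mol above the minimum at the reactant end of the path; Si7-O6 is 1.74 Å long (bond order 0.73), Si7-C8 is 2.63 Å long (0.05). The point at 97% of that stretch is not the path's end: its energy stands 17.4 kcal/mol above the minimum at the product end of the path. The calculation gives a reaction energy that comes to -5.3 kcal/mol between the minima at the two ends of the path, in electronic energy at B3LYP-D3(BJ)/def2-SVP in the gas phase.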